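The bonds that have to be made and broken carry their atom labels in the reaction as drawn: `COC(=O)[C@@H:6](C)[C:8](=O)[CH:3]=[N+:2]=[N-:9]>>COC(=O)[C@@H:6](C)[CH:3]=[C:8]=O.[N:2]#[N:9]`. The step drawn here, read from left to right, is a Wolff rearrangement.

Which bonds are made and which are broken? C6-C3 forms. C6-C8 and C3-N2 break. Two carbon atoms therefore exchange a partner at C6: it is joined to C8 on the left of the arrow and to C3 on the right. C3 parts from the nitrogen atom N2 in the same step.

What is the reactant? It is a single molecule, `COC(=O)[C@@H:6](C)[C:8](=O)[CH:3]=[N+:2]=[N-:9]`, a diazo ketone with a methyl ester group on its chain. C6 is a stereocentre and bears the ester group, a methyl group, one hydrogen and C8. C8 is the ketone carbon: it bears a doubly bonded oxygen and stands between C6 and C3. C3 bears one hydrogen and is doubly bonded to N2. N2 carries the formal positive charge and is doubly bonded to the end atom N9, which carries the formal negative charge.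

What is new on the right of the arrow? Two neutral molecules stand there. One is the ketene `COC(=O)[C@@H:6](C)[CH:3]=[C:8]=O`, in which C8-C3 rises to a double bond. C8 now bears only C3 and its oxygen, and C3 bears C8, C6 and its hydrogen. The other is dinitrogen, `[N:2]#[N:9]`, with a triple bond between N2 and N9 and a bond to neither carbon.

In this class one molecule passes through the saddle point; level, geometries and harmonic frequencies: B3LYP-D3(BJ)/def2-SVP, gas phase; both barriers count from the reactant at its lowest located minimum. The energy that vibrations keep at absolute zero, the zero-point energy, differs between starting point and saddle point: that difference is added. This reaction's barrier: 47.5 kcal/mol in electronic energy, 43.6 kcal/mol with zero-point energy; the correction is -3.9 kcal/mol. 104 reactions of the class are counted: their median correction is -3.6 kcal/mol, and four of five run from -3.9 kcal/mol to -3.3 kcal/mol. A margin of 0.3 kcal/mol around the electronic barrier less 3.6 kcal/mol took in at least four in five of these reactions: keep it for a further reaction. For this reaction the median correction gives 43.9 kcal/mol, the computed barrier 43.6 kcal/mol: a gap of 0.3 kcal/mol, inside the margin. With the geometries unchanged, a better level, ωB97M-V/def2-TZVP, gives this step an electronic barrier of 36.9 kcal/mol.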